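`CC(Cl)=[C:1]=[O:4].CC[C:8](C)=[C:9]=O`

Both molecules carry the same unit: a carbon with two groups on it, double-bonded to a central carbon, which is double-bonded to oxygen. In one molecule the central carbon is C1 and its oxygen is O4, and the carbon next to C1 bears a methyl group and a chlorine. In the other the central carbon is C9, and its neighbour C8 bears an ethyl group and a methyl group. The reaction as drawn is `CC(Cl)=[C:1]=[O:4].CC[C:8](C)=[C:9]=O>>CC[C@@:8]1(C)/[C:1](=C(\C)Cl)[O:4][C:9]1=O`.

The step drawn here, read from left to right, is a [2+2] cycloaddition of two ketenes to a 4-alkylidene beta-lactone (the diketene type). C8-C1 is a new bond, and C9-O4 is a new bond. C8-C9 drops to a single bond, and C1-O4 drops to a single bond. The product holds a four-membered ring.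

How high is the saddle point between these structures, and what becomes of that height as the kind of energy changes? The level is ωB97M-V/def2-TZVP//B3LYP-D3(BJ)/def2-SVP in the gas phase and the energies are given in electronic energy, unless something else is named; a barrier is counted from the separated molecules. On that footing the step has a 17.5 kcal/mol barrier in electronic energy above the separated molecules at ωB97M-V/def2-TZVP//B3LYP-D3(BJ)/def2-SVP in the gas phase.

What do the vibrations add? Zero-point energy is the energy of vibration that a molecule retains even in its lowest state. With that term the step has an 18.7 kcal/mol barrier in electronic energy with zero-point energy above the separated molecules at ωB97M-V/def2-TZVP//B3LYP-D3(BJ)/def2-SVP in the gas phase.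

What does enthalpy make of the height? The calculation places the step at an 18.0 kcal/mol barrier in enthalpy above the separated molecules at ωB97M-V/def2-TZVP//B3LYP-D3(BJ)/def2-SVP in the gas phase.

And free energy? Here the step shows a 32.0 kcal/mol barrier in free energy (harmonic, 1 atm) above the separated molecules at ωB97M-V/def2-TZVP//B3LYP-D3(BJ)/def2-SVP in the gas phase.

How do the low modes enter? The step then stands at a 32.7 kcal/mol barrier in free energy (low modes after Grimme, 1 atm) above the separated molecules at ωB97M-V/def2-TZVP//B3LYP-D3(BJ)/def2-SVP in the gas phase.

What of the standard state? The calculation returns a 30.2 kcal/mol barrier in free energy (harmonic, 1 M) above the separated molecules at ωB97M-V/def2-TZVP//B3LYP-D3(BJ)/def2-SVP in the gas phase, and beside it a 30.8 kcal/mol barrier in free energy (low modes after Grimme, 1 M) above the separated molecules at ωB97M-V/def2-TZVP//B3LYP-D3(BJ)/def2-SVP in the gas phase.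

From where is the barrier counted? Every figure so far starts at the separated molecules. The two partners also form a complex, which is a starting point of its own. The same saddle point then shows a 22.0 kcal/mol barrier in electronic energy above the complex of the two partners at ωB97M-V/def2-TZVP//B3LYP-D3(BJ)/def2-SVP in the gas phase. Beside it stands a 26.0 kcal/mol barrier in free energy (harmonic, 1 atm) above the complex of the two partners at ωB97M-V/def2-TZVP//B3LYP-D3(BJ)/def2-SVP in the gas phase.

How far apart do the two starting points lie? Counted from the complex of the two partners the barrier in electronic energy at B3LYP-D3(BJ)/def2-SVP in the gas phase is 7.1 kcal/mol higher than counted from the separated molecules. Keep basis-set superposition in mind: with a double-zeta basis, partners that sit close use each other's basis functions, so the complex and the saddle point both come out a few kcal/mol too low relative to the separated molecules.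

Where does the step lead? It ends at `CC[C@]1(C)C(=O)O/C1=C(/C)Cl`. The path carries a -31.7 kcal/mol reaction energy in electronic energy between the minima at the two ends of the path at B3LYP-D3(BJ)/def2-SVP in the gas phase, and beside it a -35.7 kcal/mol reaction energy in electronic energy between the minima at the two ends of the path at ωB97M-V/def2-TZVP//B3LYP-D3(BJ)/def2-SVP in the gas phase.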